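Look at what is drawn. The azide `N#CC[N:2]=[N+:3]=[N-:1]` has three nitrogens in a row: N2 carries the cyanomethyl group, N3 stands in the middle, and N1 is the bare terminal atom. The alkyne `CC(=O)c1ccc([C:9]#[CH:6])cc1` offers two reacting carbons: C9 carries the aryl ring with its acetyl group in the para position, and C6 carries a hydrogen. What can these two do with each other? The azide can add across the triple bond and close a five-membered ring, and you can draw that in two ways.

Which atom goes to which? The substituted carbon at substituted nitrogen path joins C9 to N2 and C6 to N1: `N#CC[N:2]=[N+:3]=[N-:1].CC(=O)c1ccc([C:9]#[CH:6])cc1>>CC(=O)c1ccc(-[c:9]2[n:2](CC#N)[n:3][n:1][cH:6]2)cc1`. Its product is `CC(=O)c1ccc(-[c:9]2[cH:6][n:1][n:3][n:2]2CC#N)cc1`, with the aryl ring and the cyanomethyl group on neighbouring ring atoms. The substituted carbon at terminal nitrogen path turns the alkyne round and joins C6 to N2 and C9 to N1: `N#CC[N:2]=[N+:3]=[N-:1].CC(=O)c1ccc([C:9]#[CH:6])cc1>>CC(=O)c1ccc(-[c:9]2[n:1][n:3][n:2](CC#N)[cH:6]2)cc1`. Its product is `CC(=O)c1ccc(-[c:9]2[cH:6][n:2](CC#N)[n:3][n:1]2)cc1`, where C6 with its hydrogen stands between the aryl ring and the nitrogen that bears the cyanomethyl group.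

What would you guess from the drawings alone? The forecaster reasoned that the aryl ring and the cyanomethyl group would get in each other's way when C9 bonds to N2. It argued that the acetyl group would make the alkyne electron-poor, and that N1 would then attach to C9 while N2 would take C6. The forecaster expected that both effects would point the same way, and that the path joining C9 to N1 would have the lower barrier. The forecaster thought that such additions would be poorly selective, and that the gap between the two barriers should stay narrow.

Unless the sentence names something else, read every energy as electronic energy at ωB97M-V/def2-TZVP on geometries from B3LYP-D3(BJ)/def2-SVP in the gas phase and every barrier as measured from the separated molecules. Concerning the order of the two barriers, the blind forecast that the substituted carbon at terminal nitrogen path would have the lower barrier does not hold: the barrier in electronic energy above the separated molecules at ωB97M-V/def2-TZVP//B3LYP-D3(BJ)/def2-SVP in the gas phase on the substituted carbon at terminal nitrogen path, 19.6 kcal/mol, is higher than that on the substituted carbon at substituted nitrogen path, 17.2 kcal/mol. The blind forecast of 1.5 kcal/mol for the gap by which the substituted carbon at terminal nitrogen path would lie below the other, both barriers taken in electronic energy above the separated molecules at ωB97M-V/def2-TZVP//B3LYP-D3(BJ)/def2-SVP in the gas phase, came out 3.9 kcal/mol too large.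

Now follow each path to its saddle point, and note that the bond orders are of Wiberg's kind, in the IAO basis, at B3LYP-D3(BJ)/def2-SVP. What do you see on the substituted carbon at substituted nitrogen path? The optimised structure has 2.25 Å for N2-C9 and 2.11 Å for N1-C6 at the transition state of the substituted carbon at substituted nitrogen path.

Now turn to the opposite orientation, the substituted carbon at terminal nitrogen path. Its saddle point has 2.16 Å for N2-C6 and 2.26 Å for N1-C9 at the transition state of the substituted carbon at terminal nitrogen path. At the transition state of the substituted carbon at terminal nitrogen path, N2-C6 and N1-C9 are about equally far along.

Where does that leave the fork? The substituted carbon at substituted nitrogen path is favoured over the substituted carbon at terminal nitrogen path, of the paths computed. In the calculation, the barrier in electronic energy above the separated molecules at ωB97M-V/def2-TZVP//B3LYP-D3(BJ)/def2-SVP in the gas phase of the substituted carbon at terminal nitrogen path lies 2.4 kcal/mol above that of the substituted carbon at substituted nitrogen path.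

What sets the two transition states apart? Take one question at a time. Where on the way from reactants to product do they stand? The transition state is early in both paths. How far have the forming bonds come? The mean share of their change in bond order that the two forming bonds have made at the transition state of the substituted carbon at substituted nitrogen path, 22%, and that at the transition state of the substituted carbon at terminal nitrogen path, 21%, are about the same. And how evenly do the two new bonds grow on each path? The synchronicity at the transition state of the substituted carbon at substituted nitrogen path, 0.87, is smaller than that at the transition state of the substituted carbon at terminal nitrogen path, 0.93.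

What about the two products at the end of the fork? The reaction energy in electronic energy between the separate, relaxed molecules of the two sides at ωB97M-V/def2-TZVP//B3LYP-D3(BJ)/def2-SVP in the gas phase on the substituted carbon at terminal nitrogen path, -74.4 kcal/mol, is lower than that on the substituted carbon at substituted nitrogen path, -73.2 kcal/mol.

Last, take a second look at the two barriers: the barrier in electronic energy above the separated molecules at B3LYP-D3(BJ)/def2-SVP in the gas phase on the substituted carbon at terminal nitrogen path, 14.2 kcal/mol, is higher than that on the substituted carbon at substituted nitrogen path, 11.3 kcal/mol.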